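The bonds to be made and broken are read from `Clc1ccc(/[CH:3]=[CH:2]/[CH2:5][O:8][C:9]#[N:7])cc1>>Clc1ccc([C@@H:3]([N:7]=[C:9]=[O:8])[CH:2]=[CH2:5])cc1`. N7-C3 forms. O8-C5 breaks. The step drawn here, read from left to right, is a [3,3]-sigmatropic rearrangement of an allylic cyanate or thiocyanate to an isocyanate or isothiocyanate. The reactant is an allylic cyanate, an open chain of six reacting atoms running C3, C2, C5, O8, C9, N7. C3 carries one hydrogen and a para-chlorophenyl ring. C3 and C2 share a carbon-carbon double bond, drawn trans, with the aryl ring on C3 and C5 on C2 across it. C2 carries one hydrogen. C5 is a methylene carbon, bonded to C2 and to O8. O8 links C5 to C9 through two single bonds, and C9 is the carbon of the cyano group, triple-bonded to N7. The two ends of the chain, C3 and N7, are unbonded in the reactant. Four further bonds change their order in the same step. C2-C3 drops to a single bond, and C5-C2 rises to a double bond. N7-C9 drops to a double bond, and C9-O8 rises to a double bond. At the saddle point the reacting atoms form a ring of six atoms. No atom outside these six changes a bond, and the aryl ring and its chlorine stay as drawn. The product is an allylic isocyanate whose new stereocentre is C3, bearing hydrogen, the aryl ring, N7 and a vinyl group made up of C2 and C5. C9 stands between N7 and O8, doubly bonded to each. On geometries from B3LYP-D3(BJ)/def2-SVP throughout: electronic energies in the gas phase, with barriers from the reactant at its lowest located minimum. From B3LYP-D3(BJ)/def2-SVP to ωB97M-V/def2-TZVP this step's barrier goes from 12.9 kcal/mol to 18.0 kcal/mol: by +5.1 kcal/mol. The class's own record, 165 steps computed alike: a median move of +5.1 kcal/mol, eight of ten from +4.1 kcal/mol to +6.9 kcal/mol: this step lies inside that span. Add the class's median to a barrier at B3LYP-D3(BJ)/def2-SVP: in eight of ten or more of these steps the sum lay within 1.8 kcal/mol of the barrier at ωB97M-V/def2-TZVP; on a next step of the class allow for as much. On this step itself 12.9 kcal/mol with the median added gives 18.0 kcal/mol, 0.0 kcal/mol from the 18.0 kcal/mol at ωB97M-V/def2-TZVP: within that allowance.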